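`COC(=O)[C@H:4]1[CH2:9][C:1](=O)[O:8]1`

The starting lactone is a four-membered ring. C4 bears the ester group and the ring oxygen O8, while the methylene C9 sits between C4 and the ring carbonyl carbon C1. Written out, the step is `COC(=O)[C@H:4]1[CH2:9][C:1](=O)[O:8]1>>COC(=O)[CH:4]=[O:8].O=[C:1]=[CH2:9]`. Two ring bonds break, C9-C4 and O8-C1. C4-O8 rises to a double bond, and C9-C1 rises to a double bond. The step drawn here, read from left to right, is a [2+2] cycloreversion of a beta-lactone to a ketene and a carbonyl compound.

The forecaster pictured the ring stretching and twisting on its way apart, and it judged that costly. The forecaster reasoned that two ring single bonds would be traded for two new double-bond links, and that this would stay clearly uphill. The forecaster thought the ester group on C4 should help the carbonyl product a little through conjugation, which is probably mistaken, as an ester directly on an aldehyde carbonyl tends to destabilise it. The ketene should still be a high-energy partner, so the fragments should stay above the lactone. It would come down to two figures: the climb to the saddle point and the height of the fragments above the lactone.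

For the numbers, the level is ωB97M-V/def2-TZVP//B3LYP-D3(BJ)/def2-SVP in the gas phase and the energies are given in electronic energy, unless something else is named; a barrier is counted from the reactant at its lowest located minimum. Opening this ring takes a 58.8 kcal/mol barrier in electronic energy above the reactant at its lowest located minimum at ωB97M-V/def2-TZVP//B3LYP-D3(BJ)/def2-SVP in the gas phase. On the climb, the blind forecast of 52.0 kcal/mol for the barrier in electronic energy above the reactant at its lowest located minimum at ωB97M-V/def2-TZVP//B3LYP-D3(BJ)/def2-SVP in the gas phase came out 6.8 kcal/mol too low.

The count can also start where the path itself starts, which gives a 58.8 kcal/mol barrier in electronic energy above the minimum at the reactant end of the path at ωB97M-V/def2-TZVP//B3LYP-D3(BJ)/def2-SVP in the gas phase.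

A chemist choosing a method will want the other levels as well. Side by side, with the saddle point and the minima on both sides kept as optimised at B3LYP-D3(BJ)/def2-SVP, the barrier in electronic energy above the reactant at its lowest located minimum in the gas phase comes to 54.5 kcal/mol at B3LYP-D3(BJ)/def2-SVP, 55.7 kcal/mol at B3LYP/6-31G(d), 54.6 kcal/mol at B3LYP-D3(BJ)/6-31G(d), 58.3 kcal/mol at PBE0-D3(BJ)/def2-TZVP and 58.8 kcal/mol at ωB97M-V/def2-TZVP. Seen from the level of the geometries, going from B3LYP-D3(BJ)/def2-SVP to B3LYP/6-31G(d)//B3LYP-D3(BJ)/def2-SVP, in electronic energy in the gas phase, raises the barrier, counted from the reactant at its lowest located minimum, by 1.2 kcal/mol. In the next comparison, going from B3LYP-D3(BJ)/def2-SVP to B3LYP-D3(BJ)/6-31G(d)//B3LYP-D3(BJ)/def2-SVP, in electronic energy in the gas phase, moves the barrier, counted from the reactant at its lowest located minimum, by 0.1 kcal/mol, which counts as about the same. In the third comparison, going from B3LYP-D3(BJ)/def2-SVP to PBE0-D3(BJ)/def2-TZVP//B3LYP-D3(BJ)/def2-SVP, in electronic energy in the gas phase, raises the barrier, counted from the reactant at its lowest located minimum, by 3.8 kcal/mol.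

Solvent comes last. With acetonitrile around the molecule, going from the gas phase to a conductor-like polarizable continuum model of acetonitrile at B3LYP-D3(BJ)/def2-SVP, in electronic energy, raises the barrier, counted from the reactant at its lowest located minimum, by 1.6 kcal/mol. In the other acetonitrile model, going from the gas phase to the SMD (solvation model based on density) continuum model of acetonitrile at B3LYP-D3(BJ)/def2-SVP, in electronic energy, raises the barrier, counted from the reactant at its lowest located minimum, by 2.2 kcal/mol. For toluene, going from the gas phase to a conductor-like polarizable continuum model of toluene at B3LYP-D3(BJ)/def2-SVP, in electronic energy, moves the barrier, counted from the reactant at its lowest located minimum, by 0.9 kcal/mol, which counts as about the same. In the second toluene model, going from the gas phase to the SMD (solvation model based on density) continuum model of toluene at B3LYP-D3(BJ)/def2-SVP, in electronic energy, raises the barrier, counted from the reactant at its lowest located minimum, by 1.4 kcal/mol.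

That leaves where the step leads. The step has a reaction energy in electronic energy between the minima at the two ends of the path at B3LYP-D3(BJ)/def2-SVP in the gas phase that comes to 27.6 kcal/mol. The path shows a reaction energy in electronic energy between the minima at the two ends of the path at ωB97M-V/def2-TZVP//B3LYP-D3(BJ)/def2-SVP in the gas phase that comes to 30.7 kcal/mol. The fragments reach a reaction energy in electronic energy between the separate, relaxed molecules of the two sides at ωB97M-V/def2-TZVP//B3LYP-D3(BJ)/def2-SVP in the gas phase that comes to 34.8 kcal/mol. The blind forecast of 27.0 kcal/mol for the reaction energy in electronic energy between the separate, relaxed molecules of the two sides at ωB97M-V/def2-TZVP//B3LYP-D3(BJ)/def2-SVP in the gas phase came out 7.8 kcal/mol too low.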